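`CC(C)[C@@H:6]1[CH:3]=[CH:4][CH:9]=[CH:7]1`

Two bonds are our business today, H6-C7 and H6-C6, so let us put the reaction on the board: `CC(C)[C@@H:6]1[CH:3]=[CH:4][CH:9]=[CH:7]1>>CC(C)[C:6]1=[CH:3][CH:4]=[CH:9][CH2:7]1`. The step drawn here, read from left to right, is a [1,5]-sigmatropic hydrogen shift.

Read the left-hand structure with me. What is it? It is a ring of five carbons, C6, C3, C4, C9 and C7: a cyclopentadiene. Where are its double bonds? You find one between C3 and C4 and one between C9 and C7, and the single bond C4-C9 links them. C6 is the one ring carbon without a double bond, and it carries two things: the hydrogen H6 and an isopropyl group. The other four ring carbons, C3, C4, C9 and C7, each carry one hydrogen.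

Now the right-hand structure. Where has H6 gone? You find it on C7, the ring carbon joined directly to C6. So the new bond H6-C7 forms and H6-C6 breaks. C7 now carries two hydrogens and has become a methylene group in the ring, while C6 carries the isopropyl group and no hydrogen at all.

What happens to the double bonds? Go round the ring. C6-C3 rises to a double bond, and C4-C9 rises to a double bond. C3-C4 drops to a single bond, and C9-C7 drops to a single bond. Count them up: the product again has two double bonds in a ring of five carbons, so it is a cyclopentadiene as well, with its isopropyl group now on a carbon of a double bond.

What stands at the reacting atoms, then? H6 passes between C6 and C7. C6 bears the isopropyl group, which stays where it is. C7 bears its own hydrogen. Next to them, C3 beside C6 and C9 beside C7 each bear one hydrogen and nothing else. The isopropyl group is the one substituent on the whole ring.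

Energies are electronic, at B3LYP-D3(BJ)/def2-SVP in the gas phase, counted from the minimum at the reactant end of the path; how far a bond has come means the share made of its change in Wiberg bond order between the path's two ends. 24.5 kcal/mol is the barrier, -2.9 kcal/mol the reaction energy. At the saddle point H6-C7 measures 1.32 Å (bond order 0.44) and H6-C6 measures 1.31 Å (bond order 0.44). 49%: so far, on the mean, the two forming and breaking bonds have come at the saddle point; over 508 steps of the class, computed alike, the median is 49%, and the middle eight tenths run from 47% to 51%: this step lies inside that span. Cut in two at their median reaction energy, -3.4 kcal/mol, these steps stand so: the half with the lower reaction energies has its saddle points at a median of 49%, the other half at 50%: within a point of each other: in this class the two halves do not part; this step is of the half with the higher reaction energies. Its class beside two others computed alike, in the order of their median reaction energies; each gives that median and the median of how far the bonds have come at the saddle points: a 1,3-dipolar cycloaddition of a diazo compound to an alkyne, 233 steps: -44.0 kcal/mol, 27%; a retro-Diels-Alder loss of an alkene from a bicyclooctadiene to an arene, 43 steps: -10.3 kcal/mol, 50%; this step's class, 508 steps: -3.4 kcal/mol, 49%. In this step's class the bonds have come within 2 points of the class's median in eight of ten or more of the steps: so much to allow for on a next step of the class.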